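At the reactant end of the path stand two separate molecules, with no bond between them. One is the nitrile sulfide `FC(F)(F)[C:4]#[N+:8][S-:9]`. Its carbon C4 carries the trifluoromethyl group and is joined by a triple bond to N8, which bears a formal positive charge; N8 carries S9, a terminal sulfur with a formal negative charge. The other is the ketone `C[C:5](c1c(F)c(F)c(F)c(F)c1F)=[O:1]`. Its carbonyl carbon C5 carries a methyl group and a pentafluorophenyl ring and is joined by a double bond to O1. The whole change as drawn is `FC(F)(F)[C:4]#[N+:8][S-:9].C[C:5](c1c(F)c(F)c(F)c(F)c1F)=[O:1]>>C[C@@:5]1(c2c(F)c(F)c(F)c(F)c2F)[S:9][N:8]=[C:4](C(F)(F)F)[O:1]1`. As drawn, from left to right, this step is a 1,3-dipolar cycloaddition of a nitrile sulfide to a carbonyl group.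

Two bonds form in this step. C4-O1 forms between the nitrile carbon and the carbonyl oxygen, and S9-C5 forms between the terminal sulfur and the carbonyl carbon. The product `C[C@:5]1(c2c(F)c(F)c(F)c(F)c2F)[O:1][C:4](C(F)(F)F)=[N:8][S:9]1` holds a five-membered ring. Its members, in sequence, are C5, S9, N8, C4 and O1. In the drawing, C4-N8 drops to a double bond and O1-C5 drops to a single bond. The formal charges on N8 and S9 are gone from the drawn product, and C5 bears four different groups: the methyl group, the pentafluorophenyl ring, O1 and S9.

For the energies to come, unless the sentence names something else, read every energy as electronic energy at B3LYP-D3(BJ)/def2-SVP in the gas phase and every barrier as measured from the complex of the two partners. For the bonds, bond orders are Wiberg bond orders in the IAO basis and charges are IAO charges. The path has a single stage.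

Where does the transition state lie? The transition state comes at 37% of the stretch of the path in which the bonds change. The atoms to look at there are C4 and O1, and S9 and C5. In the calculation, the point at 37% of the stretch of the path in which the bonds change has an electronic energy at B3LYP-D3(BJ)/def2-SVP in the gas phase of 11.1 kcal/mol above the complex of the two partners, with 1.87 Å for C4-O1 (bond order 0.35), 2.80 Å for S9-C5 (0.26).

How high is the barrier? The step has a barrier of 11.1 kcal/mol at B3LYP-D3(BJ)/def2-SVP in the gas phase, in electronic energy, above the complex of the two partners. Beside it stands a barrier of 13.1 kcal/mol at ωB97M-V/def2-TZVP//B3LYP-D3(BJ)/def2-SVP in the gas phase, in electronic energy, above the complex of the two partners.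

How far have the bond changes come at the transition state? Judged by how far the bond changes have come at the transition state, 30% on average (under 40% early, over 60% late), the transition state is early; the per cent of the stretch says where it lies on the way, which is another measure.

The same four atoms, C4, O1, S9 and C5, are the ones to look at on the product side of the saddle point. On the computed path, the point at 98% of the stretch of the path in which the bonds change has an electronic energy at B3LYP-D3(BJ)/def2-SVP in the gas phase of 19.3 kcal/mol below the complex of the two partners, with 1.36 Å for C4-O1 (bond order 1.03), 2.12 Å for S9-C5 (0.80). At 98% of that stretch the path is not yet at its end: the energy there lies 5.8 kcal/mol above the minimum at the product end of the path. The calculation gives a reaction energy of -25.1 kcal/mol at B3LYP-D3(BJ)/def2-SVP in the gas phase, in electronic energy, between the minima at the two ends of the path. This step's reaction energy is better taken from ωB97M-V/def2-TZVP, which on the same geometries gives -35.7 kcal/mol.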